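How far along its path does the saddle point of this step lie, and where does that place the step among the others of its class?

Take the reactant end of the path, before any bond has started to change: there are two ketenes, each with its chain of carbon, carbon and oxygen intact. The step as drawn is `CC[CH:1]=[C:9]=O.CC(C)C=[C:4]=[O:5]>>CC[C@H:1]1[C:9](=O)[O:5]/[C:4]1=C\C(C)C`. The step drawn here, read from left to right, is a [2+2] cycloaddition of two ketenes to a 4-alkylidene beta-lactone (the diketene type).

One ketene is `CC[CH:1]=[C:9]=O`. Its C1 is the terminal carbon of the ketene, doubly bonded to C9, and it carries one hydrogen and an ethyl group. C9 is the central ketene carbon; it bears no hydrogen and holds its own oxygen by a double bond. The other ketene is `CC(C)C=[C:4]=[O:5]`. Here C4 is the central ketene carbon, and O5 is the oxygen doubly bonded to it. The remaining neighbour of C4 is an unlabelled carbon that carries one hydrogen and an isopropyl group, so this alkyl group stands next to a reacting atom and not on one. The ethyl group, by contrast, stands directly on the reacting atom C1.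

Two new bonds join the molecules. C1-C4 forms, from the ethyl-bearing carbon of one ketene to the central carbon of the other. C9-O5 forms, from the central carbon of the ethyl-bearing ketene to the oxygen of the isopropyl-bearing ketene. No bond breaks outright. C1-C9 drops to a single bond. C4-O5 drops to a single bond.

The product is `CC[C@H:1]1[C:9](=O)[O:5]/[C:4]1=C\C(C)C`, and it holds a ring of four atoms: C1, C9, O5 and C4. In that ring C1 keeps its hydrogen and its ethyl group, and it is a stereocentre as drawn. C9 keeps the double bond to its own oxygen and is now the carbonyl carbon of a cyclic ester, with O5 as the ester oxygen. C4 keeps the double bond to its unlabelled neighbour, which lies outside the ring and still carries the hydrogen and the isopropyl group.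

How far a bond has come means the share that it has made of its change in Wiberg bond order between the path's two ends; energies are electronic, at B3LYP-D3(BJ)/def2-SVP, in the gas phase, counted from the complex of the two partners. 20.5 kcal/mol up to the saddle point, -28.7 kcal/mol from end to end of the path. The saddle point in numbers: C1-C4 1.69 Å (bond order 0.67) and C9-O5 2.44 Å (bond order 0.14). 40%: so far, on the mean, the two forming bonds have come at the saddle point; over 251 steps of the class, computed alike, the median is 33%, and the middle eight tenths run from 26% to 44%: this step lies inside that span. Up to a reaction energy of -30.8 kcal/mol, their median, these steps make up the more downhill half, with saddle points at a median of 28%; the other half at 39%: in this class the bonds have come less far at the saddle points of the more downhill steps; this step is of the less downhill half. Three classes computed alike, in the order of their median reaction energies, each with that median and with the median of how far the bonds have come at its saddle points: a 1,3-dipolar cycloaddition of an azomethine ylide to an alkene, 258 steps: -43.0 kcal/mol, 27%; this step's class, 251 steps: -30.8 kcal/mol, 33%; a [2+2] cycloreversion of a cyclobutanone to a ketene and an alkene, 32 steps: +22.7 kcal/mol, 52%. Of every 100 steps of this step's class 97 have the bond in C1-C4's place further along at the saddle point, 0 the one in C9-O5's place, and in 3 the two are level or no call can be made; in this step C1-C4 is the further along. A next step of this step's class has 11 points to allow for around the class's median: eight of ten or more of its steps keep within that; less far the more downhill that next step is.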